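You are looking for the bonds that have to be made and broken, and the atom labels in this reaction name them: `O=c1o[cH:1][cH:8][cH:9][cH:6]1.Cc1ccc([CH:2]=[CH2:5])cc1>>Cc1ccc([C@H:2]2[C@@H:6]3C(=O)O[C@@H:1]([CH:8]=[CH:9]3)[CH2:5]2)cc1`. As drawn, from left to right, this step is a Diels-Alder reaction of a 2-pyrone with an alkene. Which bonds are made? Two: C6-C2 and C1-C5. Which are broken? None outright; the other four changes are changes of bond order. C9-C8 rises to a double bond. C6-C9 drops to a single bond, C8-C1 drops to a single bond, and in the alkene C2-C5 drops to a single bond.

What is each molecule? The pyrone is a six-membered ring of five carbons and one oxygen. Its carbonyl carbon stands between the ring oxygen and C6, and the ring oxygen is bonded to C1. C1, C8, C9 and C6 each carry one hydrogen, and the drawing puts double bonds between C1 and C8 and between C6 and C9. What sits at the two reacting ends of the pyrone? C1 bears the ring oxygen, and C6 bears the carbonyl carbon.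

The alkene partner is a benzene ring with a vinyl group and, para to it, a methyl group. C2 bears one hydrogen and the benzene ring. C5 is the methylene end, with two hydrogens.

And the product? What is new is a six-membered carbon ring of C1, C8, C9, C6, C2 and C5, with its one double bond between C8 and C9. The carbonyl carbon and the oxygen span C6 and C1 as an ester bridge. C1 now bears the oxygen, C5 and one hydrogen; C6 bears the carbonyl carbon, C2 and one hydrogen; C2 bears the benzene ring, C6, C5 and one hydrogen.

In this class two molecules meet at the saddle point; level, geometries and harmonic frequencies: B3LYP-D3(BJ)/def2-SVP, gas phase; both barriers count from the separated molecules. Zero-point energy is what a molecule's vibrations keep at absolute zero; a barrier takes in its change from starting point to saddle point. This reaction's barrier: 13.3 kcal/mol in electronic energy, 14.7 kcal/mol with zero-point energy; the correction is +1.4 kcal/mol. Four in five of 34 counted reactions of the class show a correction from +1.3 kcal/mol to +1.7 kcal/mol, median +1.5 kcal/mol. A margin of 0.2 kcal/mol around the electronic barrier plus 1.5 kcal/mol took in at least four in five of these reactions: keep it for a further reaction. Here: 13.3 kcal/mol plus 1.5 kcal/mol makes 14.8 kcal/mol, against 14.7 kcal/mol computed: 0.1 kcal/mol apart, inside the margin.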